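`CO[C:9]1=[C:6](c2ncco2)[CH2:3][O:2][C:7](=O)[CH2:4]1`

I start with what is drawn. A methoxy group sits on C9. An oxazole ring sits on C6, the neighbour of C9 across the ring double bond. C3 is a methylene between C6 and the ring oxygen O2. C4 is a methylene between C9 and C7. C7 is the carbonyl carbon of the ester group. The step as drawn is `CO[C:9]1=[C:6](c2ncco2)[CH2:3][O:2][C:7](=O)[CH2:4]1>>CO[C:9]([C:6](c1ncco1)=[CH2:3])=[CH2:4].O=[C:7]=[O:2]`. As drawn, from left to right, this step is a retro-hetero-Diels-Alder loss of carbon dioxide from a 3,6-dihydro-2-pyranone to a diene.

I read off the bonds. C4-C7 breaks. C3-O2 breaks. C4-C9 rises to a double bond. C6-C3 rises to a double bond. O2-C7 rises to a double bond. C9-C6 drops to a single bond. The methoxy group stays on C9 and the oxazole ring stays on C6.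

What would one predict from the structures alone? The forecaster reasoned that cleaving two sigma bonds in one concerted step would be expensive. It thought the gain of carbon dioxide and a conjugated diene would moderate that cost. The forecaster judged carbon dioxide a very poor partner for a diene, so its loss should be close to thermoneutral. It expected the extra conjugation of the substituted diene to leave the reaction mildly uphill.

Now I ask how high the climb is. I fix the convention: barriers are counted from the reactant at its lowest located minimum; unless something else is named they are given in electronic energy, in the gas phase, at ωB97M-V/def2-TZVP//B3LYP-D3(BJ)/def2-SVP. The calculation gives a 37.0 kcal/mol barrier in electronic energy above the reactant at its lowest located minimum at ωB97M-V/def2-TZVP//B3LYP-D3(BJ)/def2-SVP in the gas phase. The blind forecast of 38.0 kcal/mol for the barrier in electronic energy above the reactant at its lowest located minimum at ωB97M-V/def2-TZVP//B3LYP-D3(BJ)/def2-SVP in the gas phase came out 1.0 kcal/mol too high, which counts as a hit.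

Next I change the kind of energy, one term at a time. With zero-point energy, I have a 34.9 kcal/mol barrier in electronic energy with zero-point energy above the reactant at its lowest located minimum at ωB97M-V/def2-TZVP//B3LYP-D3(BJ)/def2-SVP in the gas phase. Enthalpy brings me to a 34.9 kcal/mol barrier in enthalpy above the reactant at its lowest located minimum at ωB97M-V/def2-TZVP//B3LYP-D3(BJ)/def2-SVP in the gas phase. Free energy comes next, with a 35.0 kcal/mol barrier in free energy (harmonic, 1 atm) above the reactant at its lowest located minimum at ωB97M-V/def2-TZVP//B3LYP-D3(BJ)/def2-SVP in the gas phase.

The treatment of low modes after Grimme places each vibration's entropy between that of a harmonic oscillator and that of a free rotor, the softer the vibration the closer to the rotor, while zero-point energy and enthalpy stay harmonic. That treatment yields a 35.1 kcal/mol barrier in free energy (low modes after Grimme, 1 atm) above the reactant at its lowest located minimum at ωB97M-V/def2-TZVP//B3LYP-D3(BJ)/def2-SVP in the gas phase.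

Now I change the standard state. The harmonic treatment gives a 35.0 kcal/mol barrier in free energy (harmonic, 1 M) above the reactant at its lowest located minimum at ωB97M-V/def2-TZVP//B3LYP-D3(BJ)/def2-SVP in the gas phase. The low-mode treatment gives a 35.1 kcal/mol barrier in free energy (low modes after Grimme, 1 M) above the reactant at its lowest located minimum at ωB97M-V/def2-TZVP//B3LYP-D3(BJ)/def2-SVP in the gas phase.

Where does the step lead? The path ends with a reaction energy of -2.0 kcal/mol in electronic energy between the minima at the two ends of the path at ωB97M-V/def2-TZVP//B3LYP-D3(BJ)/def2-SVP in the gas phase. I also note a reaction energy of -0.7 kcal/mol in electronic energy between the minima at the two ends of the path at B3LYP-D3(BJ)/def2-SVP in the gas phase. The separated products give a reaction energy of 0.9 kcal/mol in electronic energy between the separate, relaxed molecules of the two sides at ωB97M-V/def2-TZVP//B3LYP-D3(BJ)/def2-SVP in the gas phase. The blind forecast of 5.0 kcal/mol for the reaction energy in electronic energy between the separate, relaxed molecules of the two sides at ωB97M-V/def2-TZVP//B3LYP-D3(BJ)/def2-SVP in the gas phase came out 4.1 kcal/mol too high.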